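`C[C:6]1=[CH:5][CH:4]=[CH:7][S:3][C:9]1(C)C>>C[C:6](/[CH:5]=[CH:4]\[CH:7]=[S:3])=[C:9](C)C`

`C[C:9]1(C)[CH:6]=[CH:5][CH:4]=[CH:7][S:3]1>>C[C:9](C)=[CH:6]/[CH:5]=[CH:4]\[CH:7]=[S:3]`

One class holds both reactions shown: taken from left to right as drawn, either one is a six-electron ring opening of a 2H-thiopyran, in which the bond from sulfur to the saturated ring carbon breaks, to an open-chain thiocarbonyl compound with a cis middle double bond.

Both reactions share one labelled framework of S3, C7, C4, C5, C6 and C9, with two methyl groups on C9. On the left-hand side of each reaction, these six atoms form a six-membered ring; on the right-hand side, they form an open chain with sulfur at one end. S3-C9 breaks, and the ring is gone. The right-hand side has three double bonds that the left-hand side lacks: S3-C7, C9-C6 and C5-C4. C6-C5 and C4-C7 each drop to a single bond. The one changed group stands on C6: a methyl group in the methyl member, a hydrogen atom in the hydrogen member. On the left-hand side, C6 is the ring carbon bonded to C9, the carbon end of the breaking bond. On the right-hand side, the group stands on C6 of the new C9-C6 double bond, so on both sides it sits on an atom whose bonds change.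

Only the medium changes; the reaction energies stay electronic and at B3LYP-D3(BJ)/def2-SVP; for both members the reaction energy is taken between the reactant and the product, each at its lowest located minimum, right-hand side less left-hand side; lower means further towards the negative; at 1.0 kcal/mol or less apart, two reaction energies are too close to call; reactants and products keep their gas-phase structures, and the solvent model is applied to these in a single-point calculation. The methyl member's reaction energy in the gas phase amounts to 17.3 kcal/mol, the hydrogen member's to 10.9 kcal/mol; the hydrogen member's reaction energy is the lower of the two, by 6.4 kcal/mol. The reaction energies in a conductor-like polarizable continuum model of acetonitrile are 16.2 kcal/mol (the methyl member) and 8.2 kcal/mol (the hydrogen member): a difference of 8.0 kcal/mol, and the hydrogen member lies lower. Subtracting the methyl member's reaction energy from the hydrogen member's gives the energy of a formal exchange: the hydrogen member's reaction forwards, the methyl member's backwards. The step from the gas phase to the conductor-like model of acetonitrile changes the reaction energy of the methyl member by -1.1 kcal/mol and that of the hydrogen member by -2.7 kcal/mol: the difference goes from -6.4 kcal/mol to -8.0 kcal/mol, a change of 1.6 kcal/mol. For 222 pairs from 205 reactions of the class, this change of medium shifts a reaction energy by 1.5 kcal/mol and the difference within a pair by 0.6 kcal/mol, median sizes; in eight pairs out of ten the difference changes by at most 1.3 kcal/mol; a lower member can be named in the gas phase in 181 pairs: in the conductor-like model of acetonitrile the same member is lower in 173, the other in none, and the call is too close in 8; that count includes this pair. Looking ahead to the next pair of this class, no correction is applied: the difference in the gas phase is taken over in the conductor-like model of acetonitrile, and eight times out of ten that misses by 1.3 kcal/mol or less; of the 181 ranked pairs the ranking survives in 173; for a single reaction energy the median shift is 1.5 kcal/mol, two times the difference's 0.6 kcal/mol or more; the 1.3 kcal/mol reflects how the differences scatter, not how accurate the continuum model is. This pair's own difference changes by 1.6 kcal/mol between the two settings, outside the rule's 1.3 kcal/mol; the ranking is the same both times: the hydrogen member lies lower in the gas phase and in the conductor-like model of acetonitrile.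

How often such an estimate holds was counted on some computed cases of the class; for further cases it may hold less often.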